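The forecaster had the structures and the list of changing bonds in front of it, and no number from any calculation. It could look at the atoms and their connections. The energies, the distances and the shape of the path lay out of its sight.

What it saw was this reaction: `C[C:6](C)([S@@+:7](c1cc(F)cc(F)c1)[CH2-:2])[CH3:1]>>Fc1cc(F)cc([S:7][CH3:2])c1.C[C:6](C)=[CH2:1]`.

On the left, sulfur carries three groups: the aryl ring with its two fluorine atoms, the tertiary butyl group through C6, and the methylene carbon C2. Sulfur is drawn with a positive charge and C2 with a negative one. On the right stand a neutral sulfide and a neutral alkene. H1-C2 forms, H1-C1 breaks, C6-S7 breaks, and C1-C6 rises to a double bond.

The step drawn here, read from left to right, is an alpha',beta elimination of a free sulfonium ylide over five centres, the ylide carbon taking the beta hydrogen, giving an alkene and a sulfide.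

How hard should this be? The forecaster reasoned that C2 would be a strongly basic carbon eager to take a proton because no counterion or solvent stood beside it. It reasoned that the bond from sulfur to the tertiary carbon C6 would be long and weak. It thought the positive sulfur would make a good leaving group. The forecaster expected one charge-separated molecule to give two neutral ones and the step to be strongly exothermic. The forecaster concluded that the step should be easy.

What should the transition state look like? The forecaster inferred from that exothermic character that the transition state should be early. It expected C6-S7 to be only partly stretched there, and it expected H1-C2 to be still long with H1 nearer to C1.

How high is the climb, then? What follows is electronic energy at ωB97M-V/def2-TZVP on geometries from B3LYP-D3(BJ)/def2-SVP in the gas phase, with each barrier counted from the minimum at the reactant end of the path, wherever nothing else is named. The calculation gives a barrier that comes to 19.4 kcal/mol above the minimum at the reactant end of the path, in electronic energy at ωB97M-V/def2-TZVP//B3LYP-D3(BJ)/def2-SVP in the gas phase. The blind forecast of 14.0 kcal/mol for the barrier in electronic energy above the minimum at the reactant end of the path at ωB97M-V/def2-TZVP//B3LYP-D3(BJ)/def2-SVP in the gas phase lies 5.4 kcal/mol under the calculated value.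

What does the whole step deliver? Its two ends are separated by a reaction energy that comes to -36.5 kcal/mol between the minima at the two ends of the path, in electronic energy at ωB97M-V/def2-TZVP//B3LYP-D3(BJ)/def2-SVP in the gas phase.

How does the path get there? The path runs in one stage, through a saddle point with a single imaginary frequency of 325i cm-1. In that motion, H1-C2 makes up 79% of the stretching of the three forming and breaking bonds in the imaginary mode, and C6-S7 makes up 13% of the stretching of the three forming and breaking bonds in the imaginary mode.

Where do the atoms stand at the saddle point? The bond to sulfur comes first as a question. The ylide has C6-S7 measuring 1.93 Å at the reactant end of the path, and the optimised saddle point has C6-S7 measuring 2.40 Å at the transition state. The forecast of 2.30 Å for C6-S7 is 0.10 Å shorter than the calculated value and counts as a hit.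

Next comes the bond that the hydrogen is heading for. The sulfide holds H1 on C2 with H1-C2 measuring 1.10 Å at the product end of the path, and the saddle point has H1-C2 measuring 1.83 Å at the transition state. The forecast of 1.50 Å for H1-C2 is 0.33 Å shorter than the calculated value.

On the far side of the hydrogen, the ylide has H1-C1 measuring 1.10 Å at the reactant end of the path, and the saddle point has H1-C1 measuring 1.18 Å at the transition state.

Where does the charge sit? The bond orders are of Wiberg's kind, in the IAO basis and the charges are IAO charges, at B3LYP-D3(BJ)/def2-SVP. In the calculation, C2 carries a charge of -0.81 e on C2 at the reactant end of the path, and then a charge of -0.67 e on C2 at the transition state. S7 carries a charge of 0.70 e on S7 at the reactant end of the path, and then a charge of 0.48 e on S7 at the transition state.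

The last question is how far the bonds have come. Around the hydrogen, the computed structure has a bond order of 0.20 for H1-C2 and a bond order of 0.75 for H1-C1. Among the heavy atoms it has a bond order of 0.37 for C6-S7 and a bond order of 1.18 for C1-C6. H1-C2 has covered 21% of the way to its product bond order, and H1-C1 has covered 22% of the way to its product bond order. C6-S7 has covered 52% of the way to its product bond order. At the transition state, C6-S7 is further along than H1-C2. The three forming and breaking bonds have made 32% of their change in bond order on average at the transition state, with a synchronicity of 0.68 at the transition state. The blind forecast that the transition state would be early holds: this is an early transition state.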